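What sits around the reacting atoms? The step is `Fc1ccccc1[C@@H:6]([CH3:2])[O:9][CH:7]=[O:8]>>Fc1ccccc1[CH:6]=[CH2:2].[O:9]=[CH:7][OH:8]`. C6 carries a benzene ring with a fluorine on the neighbouring ring carbon, and it is bonded to O9 and to the methyl carbon C2. O9 leads on to C7, which bears a hydrogen and the carbonyl oxygen O8. As drawn, from left to right, this step is an ester pyrolysis (syn elimination of an acid from a carboxylic or carbonic ester).

Which bonds change? H2 leaves C2 and goes over to O8, so the H2-O8 bond forms and the H2-C2 bond breaks. C6-O9 breaks in the same step. C2-C6 gains double-bond character, O9-C7 rises to a double bond and C7-O8 drops to a single bond. At the transition state the reacting atoms form a ring of six atoms.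

How high should the climb be? The forecaster reasoned that positive charge would build on C6 at the saddle point. The aryl ring on C6 should stabilise that charge. That should bring the barrier below that of a simple alkyl ester. The forecaster thought the fluorine would change this only modestly. The forecaster expected the elimination to cost electronic energy. Conjugation of the new double bond with the ring should ease that cost.

What does the calculation say about the climb? The level is ωB97M-V/def2-TZVP//B3LYP-D3(BJ)/def2-SVP in the gas phase and the energies are given in electronic energy, unless something else is named; a barrier is counted from the reactant at its lowest located minimum. The climb comes out as a 49.6 kcal/mol barrier in electronic energy above the reactant at its lowest located minimum at ωB97M-V/def2-TZVP//B3LYP-D3(BJ)/def2-SVP in the gas phase. The blind forecast of 39.0 kcal/mol for the barrier in electronic energy above the reactant at its lowest located minimum at ωB97M-V/def2-TZVP//B3LYP-D3(BJ)/def2-SVP in the gas phase lies 10.6 kcal/mol under the calculated value.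

From where is the climb counted? The minimum at the reactant end of the path is a starting point of its own, and from it the calculation finds a 47.1 kcal/mol barrier in electronic energy above the minimum at the reactant end of the path at ωB97M-V/def2-TZVP//B3LYP-D3(BJ)/def2-SVP in the gas phase.

What do other levels give on the same structures? On the geometries optimised at B3LYP-D3(BJ)/def2-SVP, the saddle point's and those of the minima on both sides, the barrier in electronic energy above the reactant at its lowest located minimum in the gas phase comes to 43.5 kcal/mol at B3LYP-D3(BJ)/def2-SVP, 52.6 kcal/mol at M06-2X/6-311+G(d,p), 56.2 kcal/mol at M06-2X/6-31G(d), 45.4 kcal/mol at PBE0-D3(BJ)/def2-TZVP and 49.6 kcal/mol at ωB97M-V/def2-TZVP. Next comes the shift against the level of the geometries. In electronic energy in the gas phase, the change from B3LYP-D3(BJ)/def2-SVP to PBE0-D3(BJ)/def2-TZVP//B3LYP-D3(BJ)/def2-SVP raises the barrier, counted from the reactant at its lowest located minimum, by 1.9 kcal/mol. In electronic energy in the gas phase, the change from B3LYP-D3(BJ)/def2-SVP to M06-2X/6-311+G(d,p)//B3LYP-D3(BJ)/def2-SVP raises the barrier, counted from the reactant at its lowest located minimum, by 9.1 kcal/mol. In electronic energy in the gas phase, the change from B3LYP-D3(BJ)/def2-SVP to M06-2X/6-31G(d)//B3LYP-D3(BJ)/def2-SVP raises the barrier, counted from the reactant at its lowest located minimum, by 12.7 kcal/mol.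

Does a surrounding continuum move the barrier? Going from the gas phase to a conductor-like polarizable continuum model of acetonitrile at B3LYP-D3(BJ)/def2-SVP, in electronic energy, lowers the barrier, counted from the reactant at its lowest located minimum, by 2.7 kcal/mol, and going from the gas phase to the SMD (solvation model based on density) continuum model of acetonitrile at B3LYP-D3(BJ)/def2-SVP, in electronic energy, lowers the barrier, counted from the reactant at its lowest located minimum, by 2.1 kcal/mol. The second solvent comes next: going from the gas phase to a conductor-like polarizable continuum model of toluene at B3LYP-D3(BJ)/def2-SVP, in electronic energy, lowers the barrier, counted from the reactant at its lowest located minimum, by 1.4 kcal/mol, and going from the gas phase to the SMD (solvation model based on density) continuum model of toluene at B3LYP-D3(BJ)/def2-SVP, in electronic energy, moves the barrier, counted from the reactant at its lowest located minimum, by 0.9 kcal/mol, which counts as about the same.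

Where does the step lead? The path ends with a reaction energy of 10.6 kcal/mol in electronic energy between the minima at the two ends of the path at ωB97M-V/def2-TZVP//B3LYP-D3(BJ)/def2-SVP in the gas phase. The geometry's own level has a reaction energy of 9.9 kcal/mol in electronic energy between the minima at the two ends of the path at B3LYP-D3(BJ)/def2-SVP in the gas phase. Beyond that comes a reaction energy of 18.3 kcal/mol in electronic energy between the separate, relaxed molecules of the two sides at ωB97M-V/def2-TZVP//B3LYP-D3(BJ)/def2-SVP in the gas phase. The blind forecast of 9.0 kcal/mol for the reaction energy in electronic energy between the separate, relaxed molecules of the two sides at ωB97M-V/def2-TZVP//B3LYP-D3(BJ)/def2-SVP in the gas phase lies 9.3 kcal/mol under the calculated value.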